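`CC[C:6]([CH:2]=[CH2:5])=[CH2:3].Clc1ccccc1[CH:9]=[O:1]`

Between these two reactions you change exactly one thing: the group on C9, a 2-chlorophenyl group in one member and a difluoromethyl group in the other. Here they are as drawn, the 2-chlorophenyl member `CC[C:6]([CH:2]=[CH2:5])=[CH2:3].Clc1ccccc1[CH:9]=[O:1]>>CC[C:6]1=[CH:2][CH2:5][O:1][C@H:9](c2ccccc2Cl)[CH2:3]1` and the difluoromethyl member `CC[C:6]([CH:2]=[CH2:5])=[CH2:3].FC(F)[CH:9]=[O:1]>>CC[C:6]1=[CH:2][CH2:5][O:1][C@H:9](C(F)F)[CH2:3]1`. Both start from the diene `CC[C:6]([CH:2]=[CH2:5])=[CH2:3]`. Read it along the chain: C3 and C5 are its two ends, C6 and C2 stand between them, and an ethyl group hangs on C6.

Where does the changed group sit? Right on a reacting atom. C3-C9 forms, C5-O1 forms, and a six-membered ring closes. In that ring C9-O1, C3-C6 and C2-C5 drop to single bonds and C6-C2 rises to a double bond. That leaves you two questions. What does the swap do to the barrier? And what does it do to each new bond at the transition state?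

One convention for you: unless the sentence names something else, read every energy as electronic energy at ωB97M-V/def2-TZVP on geometries from B3LYP-D3(BJ)/def2-SVP in the gas phase and every barrier as measured from the separated molecules. Start with the barrier. In the calculation, going from the 2-chlorophenyl member to the difluoromethyl member lowers the barrier in electronic energy above the separated molecules at ωB97M-V/def2-TZVP//B3LYP-D3(BJ)/def2-SVP in the gas phase by 3.1 kcal/mol, from 20.6 kcal/mol to 17.5 kcal/mol.

Now turn to the two transition states and take the bonds one at a time. The swapped group stands on C9. The next bond to ask about is C3-C9. How long is it? In the optimised structures, C3-C9 at the transition state of the 2-chlorophenyl member, 2.08 Å, is longer than that bond at the transition state of the difluoromethyl member, 2.01 Å. And how far has it travelled? For that question, bond orders are Wiberg bond orders in the IAO basis, at B3LYP-D3(BJ)/def2-SVP. On that measure, the share of its change in bond order that C3-C9 has made at the transition state of the 2-chlorophenyl member, 46%, and that at the transition state of the difluoromethyl member, 47%, are about the same.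

Now move one atom along. O1 is joined to C9, and C5-O1 is the other new bond. Does it look alike in the two members? Look at its length: C5-O1 at the transition state of the 2-chlorophenyl member, 1.99 Å, is shorter than that bond at the transition state of the difluoromethyl member, 2.15 Å. Its progress comes next: the share of its change in bond order that C5-O1 has made at the transition state of the difluoromethyl member, 29%, is smaller than that at the transition state of the 2-chlorophenyl member, 41%.

How do the two new bonds stand against each other inside one member? Take the difluoromethyl case on its own. C3-C9 is further along than C5-O1 at the transition state of the difluoromethyl member. And where does each transition state stand along the path? The transition state of the 2-chlorophenyl member is central, and the transition state of the difluoromethyl member is early.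

You can now go to the end of the step, the ring products `CCC1=CCO[C@H](c2ccccc2Cl)C1` and `CCC1=CCO[C@H](C(F)F)C1`. Here the reaction energy in electronic energy between the separate, relaxed molecules of the two sides at ωB97M-V/def2-TZVP//B3LYP-D3(BJ)/def2-SVP in the gas phase for the 2-chlorophenyl member, -27.8 kcal/mol, is higher than that for the difluoromethyl member, -34.8 kcal/mol.

Does the C3-C9 distance at the transition state go along with the barrier here?

In this pair the lower barrier in electronic energy above the separated molecules at ωB97M-V/def2-TZVP//B3LYP-D3(BJ)/def2-SVP in the gas phase goes with the shorter C3-C9 distance at the transition state.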